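`COC(=O)[C:9]#[N+:8][O-:6].COC(=O)[C:2]#[C:5]C(F)(F)F`

C9-C5 and O6-C2 have to be made, and no bond has to be broken outright, in `COC(=O)[C:9]#[N+:8][O-:6].COC(=O)[C:2]#[C:5]C(F)(F)F>>COC(=O)[c:9]1[n:8][o:6][c:2](C(=O)OC)[c:5]1C(F)(F)F`. On the left stands `COC(=O)[C:9]#[N+:8][O-:6]`. Its carbon C9 carries an ester group and is joined by a triple bond to N8, which bears a formal positive charge; N8 is joined in turn to O6, which bears a formal negative charge. Beside it stands `COC(=O)[C:2]#[C:5]C(F)(F)F`, an alkyne. C2 carries the second ester group, C5 carries the trifluoromethyl group, and the triple bond C5-C2 lies between them. The chain C9, N8, O6 has two open ends, C9 and O6, and each of them has to reach one alkyne carbon: C9 goes to C5, O6 goes to C2. The product as drawn has a ring of five atoms and carries no formal charges. Going round that ring from C9 one meets N8, O6, C2 and C5, with the two ester groups on C9 and C2 and the trifluoromethyl group on C5. As drawn, from left to right, this step is a 1,3-dipolar cycloaddition of a nitrile oxide to an alkyne.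

Two conventions come with the numbers. Unless the sentence names something else, read every energy as electronic energy at B3LYP-D3(BJ)/def2-SVP in the gas phase and every barrier as measured from the complex of the two partners. The bond orders are of Wiberg's kind, in the IAO basis.

Where on the path does the transition state lie? 27% of the stretch of the path in which the bonds change lies before the transition state.

And how far have the two forming bonds come at that place? At the transition state the two forming bonds stand, on average, at 19% of their change in bond order; under 40% counts as early and over 60% as late, so it is early; the per cent of the stretch measures something else, the place on the way.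

How high is the climb to the transition state? The calculation gives a 15.3 kcal/mol barrier at B3LYP-D3(BJ)/def2-SVP in the gas phase, in electronic energy, above the complex of the two partners. Right beside it stands a 17.1 kcal/mol barrier at ωB97M-V/def2-TZVP//B3LYP-D3(BJ)/def2-SVP in the gas phase, in electronic energy, above the complex of the two partners. The path has a single stage.

How far apart are C9 and C5, and O6 and C2, on the climb? At 26% of the stretch of the path in which the bonds change, the electronic energy at B3LYP-D3(BJ)/def2-SVP in the gas phase is 15.3 kcal/mol above the complex of the two partners, with C9-C5 at 2.22 Å (bond order 0.26), O6-C2 at 2.37 Å (0.17).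

And past the transition state, where do the same four atoms stand? At 76% of that stretch the energy is -22.5 kcal/mol, with C9-C5 at 1.59 Å (bond order 1.00), O6-C2 at 1.80 Å (0.77). From the point at 76% of that stretch the energy has 52.3 kcal/mol yet to fall to the minimum at the product end of the path. The step as drawn comes to a -74.8 kcal/mol reaction energy at B3LYP-D3(BJ)/def2-SVP in the gas phase, in electronic energy, between the minima at the two ends of the path.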